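What is "the barrier" of this step, when one and the same saddle point can be quoted as several different numbers? Let us take it slowly, beginning with the drawing: `COC(=O)[C@@:3]12[C@@](C)(Cl)C[C@@H:7]([CH:1]=[CH:5]1)[O:4][C:2]2=O>>COC(=O)[C:3]1=[CH:5][CH:1]=[CH:7]C[C@]1(C)Cl.O=[C:2]=[O:4]`. C3 carries the methyl ester and is bonded to the lactone carbonyl carbon C2. Next to C3 stands a ring carbon bearing a methyl group and a chlorine. C2 reaches C7 through the bridging oxygen O4, and C7 sits at the end of the alkene C1-C5, whose other carbon C5 is joined to C3.

The bonds C3-C2 and C7-O4 break, and C2 and O4 leave as carbon dioxide. C3-C5 rises to a double bond, C1-C7 rises to a double bond, C2-O4 rises to a double bond, and C5-C1 drops to a single bond. What stays behind is a six-membered ring with two double bonds, one of them bearing the ester.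

As drawn, from left to right, this step is a retro-Diels-Alder loss of carbon dioxide from the bicyclic adduct of a 2-pyrone and an alkene.

Before any numbers, consider what the structures alone suggested. The forecaster reasoned that bicyclic lactones of this kind lose carbon dioxide on moderate heating. It expected conjugation of the ester and uneven breaking of the two bonds to trim the barrier a little. For the overall energy, the forecaster judged that forming so stable a linear molecule and opening the bicyclic frame should outweigh the two bonds lost. It also expected the new diene to gain conjugation with the ester, and that should leave the step downhill.

Now one convention, which we need for every number: energies are given in electronic energy at ωB97M-V/def2-TZVP//B3LYP-D3(BJ)/def2-SVP in the gas phase, unless something else is named, and a barrier is counted from the reactant at its lowest located minimum. Starting from the bare electronic energy, this step has a 34.7 kcal/mol barrier in electronic energy above the reactant at its lowest located minimum at ωB97M-V/def2-TZVP//B3LYP-D3(BJ)/def2-SVP in the gas phase.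

The blind forecast of 31.0 kcal/mol for the barrier in electronic energy above the reactant at its lowest located minimum at ωB97M-V/def2-TZVP//B3LYP-D3(BJ)/def2-SVP in the gas phase was 3.7 kcal/mol too low.

Let us walk through the other kinds of energy, one at a time. Next in line is a 32.2 kcal/mol barrier in electronic energy with zero-point energy above the reactant at its lowest located minimum at ωB97M-V/def2-TZVP//B3LYP-D3(BJ)/def2-SVP in the gas phase. Enthalpy comes after that, as a 32.5 kcal/mol barrier in enthalpy above the reactant at its lowest located minimum at ωB97M-V/def2-TZVP//B3LYP-D3(BJ)/def2-SVP in the gas phase. The free energy then appears as a 31.8 kcal/mol barrier in free energy (harmonic, 1 atm) above the reactant at its lowest located minimum at ωB97M-V/def2-TZVP//B3LYP-D3(BJ)/def2-SVP in the gas phase.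

The treatment of low modes after Grimme gives each vibration an entropy between that of a harmonic oscillator and that of a free rotor, the softer vibrations standing closer to the rotor, while zero-point energy and enthalpy stay harmonic. With that treatment the step has a 31.8 kcal/mol barrier in free energy (low modes after Grimme, 1 atm) above the reactant at its lowest located minimum at ωB97M-V/def2-TZVP//B3LYP-D3(BJ)/def2-SVP in the gas phase. On the question of the standard state, the harmonic treatment gives a 31.8 kcal/mol barrier in free energy (harmonic, 1 M) above the reactant at its lowest located minimum at ωB97M-V/def2-TZVP//B3LYP-D3(BJ)/def2-SVP in the gas phase, and the treatment after Grimme gives a 31.8 kcal/mol barrier in free energy (low modes after Grimme, 1 M) above the reactant at its lowest located minimum at ωB97M-V/def2-TZVP//B3LYP-D3(BJ)/def2-SVP in the gas phase.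

That leaves the question of where the step leads. The path ends with a reaction energy in electronic energy between the minima at the two ends of the path at ωB97M-V/def2-TZVP//B3LYP-D3(BJ)/def2-SVP in the gas phase that comes to -12.0 kcal/mol. The same path also carries a reaction energy in electronic energy between the minima at the two ends of the path at B3LYP-D3(BJ)/def2-SVP in the gas phase that comes to -16.7 kcal/mol. The two sides, once apart, show a reaction energy in electronic energy between the separate, relaxed molecules of the two sides at ωB97M-V/def2-TZVP//B3LYP-D3(BJ)/def2-SVP in the gas phase that comes to -7.8 kcal/mol.

The blind forecast of -14.0 kcal/mol for the reaction energy in electronic energy between the separate, relaxed molecules of the two sides at ωB97M-V/def2-TZVP//B3LYP-D3(BJ)/def2-SVP in the gas phase was 6.2 kcal/mol too low.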